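For the step `O=[c:5]1[o:4][n:3][c:9](-[c:2]2ccc(-c3ccccc3Cl)nc2)[o:8]1>>O=[C:5]=[O:4].Clc1ccccc1-c1cc[c:2]([N:3]=[C:9]=[O:8])cn1`, what stands on each side, and what happens at C2-N3, C2-C9, N3-O4 and C5-O8?

The step drawn here, read from left to right, is a loss of carbon dioxide from a dioxazolone to an isocyanate (the Lossen type).

C2-N3 is the one bond to be made; C2-C9, N3-O4 and C5-O8 are the three to be broken. The left side holds a single molecule, `O=[c:5]1[o:4][n:3][c:9](-[c:2]2ccc(-c3ccccc3Cl)nc2)[o:8]1`, and its core is a five-membered ring of one nitrogen, two carbons and two oxygens. Going round that ring, C5 is bonded to O4, O4 to N3, N3 to C9, C9 to O8 and O8 back to C5. C5 also carries a carbonyl oxygen outside the ring. C9 carries the substituent, a six-membered pyridine ring attached through C2. C2 stands one carbon away from the pyridine nitrogen, and the carbon on the other side of that nitrogen carries a phenyl ring with chlorine on the carbon beside the link between the two rings.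

The right side holds two molecules. One is carbon dioxide, `O=[C:5]=[O:4]`, made up of C5, O4 and the former carbonyl oxygen. The other is the isocyanate `[O:8]=[C:9]=[N:3][c:2]1ccc(-c2ccccc2Cl)nc1`, built on the chain of C2, N3, C9 and O8. C2 passes from C9 to N3, and the pyridine ring now stands on nitrogen. C9-O8 rises to a double bond in the isocyanate. O4-C5 rises to a double bond in the carbon dioxide.

A reaction energy is the difference between the separate, relaxed molecules of the two sides; the comparison is of electronic energies in the gas phase; one set of geometries, optimised at B3LYP-D3(BJ)/def2-SVP, serves both levels. This step's reaction energy reads -41.7 kcal/mol at B3LYP-D3(BJ)/def2-SVP and -45.4 kcal/mol at B3LYP-D3(BJ)/def2-TZVP: the reaction energy shifts by -3.7 kcal/mol. Over 256 counted steps of this class, the median shift is -3.9 kcal/mol and eight of ten fall between -4.5 kcal/mol and -3.5 kcal/mol; this step, one of those counted, lies inside that span. For a further step in this class, take 3.9 kcal/mol off its reaction energy at B3LYP-D3(BJ)/def2-SVP to estimate the one at B3LYP-D3(BJ)/def2-TZVP; the margin is 0.6 kcal/mol, that span's farthest reach from its median; that margin is on the change of level alone. This step by the rule: -41.7 kcal/mol less 3.9 kcal/mol comes to -45.6 kcal/mol, against -45.4 kcal/mol at B3LYP-D3(BJ)/def2-TZVP; 0.2 kcal/mol apart, inside the margin.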